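Student: How high is the barrier for adding dihydrogen straight onto the amide carbonyl of this molecule, and what does the transition state look like?

Let us begin with what a forecaster could see, and what not. A forecaster was shown the drawn structures, the list of bonds that change, and the method and medium; of the results it was shown nothing. The structures are the reactant `NC(N)=C(N)[C:9](N)=[O:5]`, its partner `[H][H]`, and the single product `NC(N)=C(N)[CH:9](N)[OH:5]`. Between reactants and product, C9-Ha forms, O5-Hb forms and Hb-Ha breaks. The double bond C9-O5 drops to a single bond. The four reacting atoms C9, O5, Hb and Ha make a ring of four at the saddle point.

From this the forecaster reasoned toward a barrier. It reasoned that a four-membered ring would be a costly place to reorganise the electrons of the dihydrogen bond and of the carbonyl pi bond. The forecaster thought that the amino group on C9 would feed its lone pair into the carbonyl. It reasoned that the neighbouring double bond with its three amino groups would push in still more electron density, so that C9 would be a poor acceptor of a hydride-like Ha. The forecaster judged that the product would offer no great pull. The barrier was therefore expected to stand above that of a simple aldehyde.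

On the geometry, the forecaster expected the bond to oxygen to be more advanced than the bond to carbon, because it thought of oxygen as the more electronegative and smaller partner. It reasoned that bond breaking and bond making would be roughly balanced, and it guessed a central transition state.

Now the calculation, geometry to begin with. The saddle point shows 2.03 Å for C9-Ha and 1.04 Å for O5-Hb and 1.43 Å for Hb-Ha at the transition state. For the electronic side a convention is needed: the charges are IAO charges and the bond orders are of Wiberg's kind, in the IAO basis, at B3LYP-D3(BJ)/def2-SVP on the data set's geometries. On how far each bond has come: C9-Ha stands at 23% of its change in bond order at the transition state, and O5-Hb stands at 70% of its change in bond order. For the bond of dihydrogen, Hb-Ha stands at 79% of its change in bond order. Compared with the rough balance that the forecaster expected, bond breaking runs ahead of bond making, chiefly because C9-Ha lags. As an overall figure, on average the three forming and breaking bonds stand at 57% of their change in bond order. The charges give Ha with a charge of -0.54 e and Hb with a charge of 0.30 e. The two heavy atoms of the ring appear as O5 with a charge of -0.56 e and C9 with a charge of 0.40 e.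

That brings us to your question about the height. For the energies, the level is B3LYP-D3/TZVP in the gas phase and the energies are given in electronic energy, unless something else is named; a barrier is counted from the separate reactants, each as the data set optimised it on its own. The energies are the RGD1 data set's own, at B3LYP-D3/TZVP; the set assigned the saddle point to this reaction with a trained classifier and reports no path followed from it at a DFT level; bond orders and charges are ours, at B3LYP-D3(BJ)/def2-SVP on the data set's geometries. The calculation gives a barrier of 64.8 kcal/mol in electronic energy at B3LYP-D3/TZVP in the gas phase (above the separate reactants, each as the data set optimised it on its own). For the balance of the two sides it gives a reaction energy of 6.9 kcal/mol in electronic energy at B3LYP-D3/TZVP in the gas phase (between the molecules of the two sides, each as the data set optimised it on its own). For the way back it gives a 58.0 kcal/mol reverse barrier in electronic energy at B3LYP-D3/TZVP in the gas phase (above the product as the data set optimised it on its own).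

Then the verdicts, one guess after another. On the barrier: the blind forecast of 80.0 kcal/mol for the barrier in electronic energy at B3LYP-D3/TZVP in the gas phase (above the separate reactants, each as the data set optimised it on its own) came out 15.2 kcal/mol too high. On the bond to carbon: the blind forecast of 1.50 Å for C9-Ha at the transition state came out 0.53 Å too short. On the bond to oxygen: the forecast of 1.30 Å for O5-Hb came out 0.26 Å too long. On the character of the saddle point: the blind forecast that the transition state would be central holds: the transition state is central.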